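Let us put the 3-chlorophenyl member on the board, `Clc1cccc([N:2]=[N+:3]=[N-:5])c1.C/[CH:4]=[CH:7]\C=O>>C[C@H:4]1[N:2](c2cccc(Cl)c2)[N:3]=[N:5][C@H:7]1C=O`, and look at what sits on the reacting atoms. N2, at one end of the azide chain, carries the aryl ring. N3 stands in the middle of the chain, and N5 is the open end, with no group on it. On the alkene, C4 carries a methyl group and C7 carries the carbonyl group.

All six members share this frame. Two bonds form, N2-C4 and N5-C7, and the reacting atoms make a ring of five atoms at the transition state. As drawn, N2-N3 drops to a single bond, and C4-C7 drops to a single bond as well.

The alkene partner stays the same throughout. What varies is the group on N2, so let us take the ring carbon bonded to N2 as our reference point. From that carbon, the substituent stands three carbons round the ring in 4-chlorophenyl and 4-cyanophenyl, and two carbons round in 3-chlorophenyl and 3-cyanophenyl. In 2-chlorophenyl, `[N-]=[N+]=Nc1ccccc1Cl`, the chlorine sits on the directly adjacent carbon. Pentafluorophenyl, `[N-]=[N+]=Nc1c(F)c(F)c(F)c(F)c1F`, has a fluorine on each of the other five ring carbons, and both neighbours of the reference carbon carry one. That gives us three groups as drawn: two members with the substituent three carbons round, two with it two carbons round, and two with halogen directly beside the reference carbon.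

The drawings leave two questions open. How high is each barrier, and which other quantity changes along with it from member to member?

The setting, unless another is named: electronic energy, ωB97M-V/def2-TZVP//B3LYP-D3(BJ)/def2-SVP, the gas phase, with a barrier measured from the separated molecules.

The calculation arranges the six members in rising order of the barrier in electronic energy above the separated molecules at ωB97M-V/def2-TZVP//B3LYP-D3(BJ)/def2-SVP in the gas phase: the 2-chlorophenyl member, 13.8 kcal/mol, and the pentafluorophenyl member, 14.6 kcal/mol, about the same; the 3-cyanophenyl member, 16.5 kcal/mol, and the 4-chlorophenyl member, 16.5 kcal/mol, and the 3-chlorophenyl member, 16.6 kcal/mol, and the 4-cyanophenyl member, 16.8 kcal/mol, about the same. The six values span a range of 3.0 kcal/mol between the lowest and the highest value of the barrier in electronic energy above the separated molecules at ωB97M-V/def2-TZVP//B3LYP-D3(BJ)/def2-SVP in the gas phase in the series.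

Let us take the other quantities one at a time, beginning with the energy between the two starting molecules and the ring product. The computed members stand in rising order of the reaction energy in electronic energy between the separate, relaxed molecules of the two sides at ωB97M-V/def2-TZVP//B3LYP-D3(BJ)/def2-SVP in the gas phase: the 2-chlorophenyl member, -30.5 kcal/mol; the pentafluorophenyl member, -28.9 kcal/mol, and the 4-cyanophenyl member, -28.4 kcal/mol, and the 3-cyanophenyl member, -28.3 kcal/mol, and the 3-chlorophenyl member, -28.1 kcal/mol, and the 4-chlorophenyl member, -27.9 kcal/mol, about the same.

Now we turn to the bonds themselves. The bond orders are of Wiberg's kind, in the IAO basis, at B3LYP-D3(BJ)/def2-SVP. Where on the path does the saddle point lie? The transition state is early in all six members. How far have the forming bonds come? On average the two forming bonds stand at 38% of their change in bond order at the transition state of the 2-chlorophenyl member, and on average the two forming bonds stand at 36% of their change in bond order at the transition state of the 4-cyanophenyl member.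

What about the lengths of the forming bonds? For the two members with halogen beside the reference carbon, N2-C4 at the transition state of the 2-chlorophenyl member, 2.05 Å, is shorter than N5-C7, 2.18 Å, and N2-C4 at the transition state of the pentafluorophenyl member, 2.08 Å, is shorter than N5-C7, 2.17 Å. With the substituent three carbons round the ring, N5-C7 at the transition state of the 4-cyanophenyl member, 2.17 Å, is longer than N2-C4, 2.09 Å.

How evenly do the two bonds change across the series? The three chlorophenyl members show a synchronicity of 0.92 at the transition state of the 2-chlorophenyl member, a synchronicity of 0.94 at the transition state of the 3-chlorophenyl member and a synchronicity of 0.94 at the transition state of the 4-chlorophenyl member. The remaining three show a synchronicity of 0.95 at the transition state of the 3-cyanophenyl member, a synchronicity of 0.96 at the transition state of the pentafluorophenyl member and a synchronicity of 0.96 at the transition state of the 4-cyanophenyl member.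

Finally, which of the two new bonds has come further in pentafluorophenyl and in 4-cyanophenyl? N2-C4 and N5-C7 are about equally far along at the transition state of the pentafluorophenyl member, and N2-C4 and N5-C7 are about equally far along at the transition state of the 4-cyanophenyl member.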